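`CC(C)/[CH:4]=[S+:8]/[O-:7].CC(=O)[C:6](C)=[CH2:1]`

The ring of reacting atoms at the saddle point has five members, C4, S8, O7, C6 and C1, and the reaction that passes through it is drawn as `CC(C)/[CH:4]=[S+:8]/[O-:7].CC(=O)[C:6](C)=[CH2:1]>>CC(=O)[C@:6]1(C)[O:7][S:8][C@@H:4](C(C)C)[CH2:1]1`. The step drawn here, read from left to right, is a 1,3-dipolar cycloaddition of a sulfine (a thiocarbonyl oxide) to an alkene. This sulfine has two forms, and this step starts from the one with the larger group on carbon across from the oxygen; its barrier and reaction energy count from that form alone. The sulfine is `CC(C)/[CH:4]=[S+:8]/[O-:7]`: C4 bears one hydrogen and an isopropyl group and is joined by a double bond to S8, which carries the formal positive charge and is bonded to O7, which carries the formal negative charge. The alkene is `[CH2:1]=[C:6](C)C(C)=O`: C1 is its methylene end, and C6, at the other end of the double bond, bears a methyl group and an acetyl group. The acetyl group is the reference group for the exo label of the transition state, which is also s-cis. C4-C1 forms, and O7-C6 forms. C4-S8 drops to a single bond, and C1-C6 drops to a single bond. The product `CC(=O)[C@@:6]1(C)[CH2:1][C@H:4](C(C)C)[S:8][O:7]1` holds a new ring in which S8 and O7 are neutral, and C4 and C6 are now its two stereocentres. Measured from the separated molecules, the two barriers share one level, B3LYP-D3(BJ)/def2-SVP in the gas phase, which also gave geometries and harmonic frequencies; in this class two molecules meet at the saddle point. At absolute zero the vibrations still hold energy, the zero-point energy; its change up to the saddle point corrects the electronic barrier. For this step the calculation gives 2.1 kcal/mol in electronic energy and 3.5 kcal/mol with zero-point energy: its correction is +1.4 kcal/mol. +1.5 kcal/mol is the median correction over 491 of the class's steps, and +1.3 kcal/mol to +1.8 kcal/mol holds four in five of them; the step told here lies inside that range. For a further step of the class: its electronic barrier plus 1.5 kcal/mol, margin 0.3 kcal/mol: enough in at least four of five counted steps. For this step the sum is 3.6 kcal/mol, the computed barrier 3.5 kcal/mol: a gap of 0.1 kcal/mol, inside the margin. A basis as small as def2-SVP describes oxidised sulfur poorly. B3LYP-D3(BJ)/def2-SVP puts this step's electronic barrier too low: on the same geometries ωB97M-V/def2-TZVP gives 13.8 kcal/mol.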